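In `[H]/N=[C:5](/[O:3]C)[C:1](O)=[CH2:6]` the carbon C5 carries an imine nitrogen, the methoxy oxygen O3 and the carbon C1. C1 bears a hydroxyl group and is joined by a double bond to the methylene carbon C6. The product is `C[O:3][CH2:6][C:1](O)=[C:5]=N`.

Which bonds must change can be seen by setting the two drawings side by side. C5-O3 breaks. C6-O3 forms. C1-C6 drops to a single bond, and C5-C1 rises to a double bond. The methoxy group thus moves from one end of a chain of three carbons to the other, and the reacting atoms O3, C5, C1 and C6 form a ring of four atoms at the transition state.

What would one expect from the structures alone? The forecaster reasoned that a shift of an alkoxy group through so small a ring has poor orbital overlap, so that the barrier should be high. The forecaster thought that the lone pairs on oxygen and the nitrogen on C5 could ease the climb somewhat, and its estimate was made with that relief in mind.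

On the sequence, the forecaster argued that the imine nitrogen would support positive charge on C5 as the methoxy group leaves. It reasoned that the hydroxyl group on C1 would push electron density toward C6 and make that carbon a poorer acceptor. The forecaster concluded that C5-O3 would change before C6-O3.

The forecaster judged the product with its cumulated double bonds to be the less stable side, and it therefore expected a late transition state. It also expected a single saddle point with no intermediate, a path in one stage.

Now the path itself, from the reactant end. Two conventions come before any number: energies are given in electronic energy at B3LYP-D3(BJ)/def2-SVP in the gas phase, unless something else is named, and a barrier is counted from the minimum at the reactant end of the path. Also, the bond orders are of Wiberg's kind, in the IAO basis and the charges are IAO charges.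

Where do O3 and its two carbon neighbours stand at a point near the start of the stretch? In the calculation, at 23% of the stretch of the path in which the bonds change the electronic energy at B3LYP-D3(BJ)/def2-SVP in the gas phase is 48.0 kcal/mol above the minimum at the reactant end of the path, with C6-O3 at 2.16 Å (bond order 0.05), C5-O3 at 1.42 Å (0.92).

The next place to look is the top of the profile, again at the two carbon-oxygen distances and their bond orders. There, at 52% of that stretch the energy is 85.9 kcal/mol, with C6-O3 at 1.76 Å (bond order 0.59), C5-O3 at 1.60 Å (0.65).

How high is the top? The path's own level yields a barrier in electronic energy above the minimum at the reactant end of the path at B3LYP-D3(BJ)/def2-SVP in the gas phase that comes to 85.9 kcal/mol. A single-point energy on the same geometries gives a barrier in electronic energy above the minimum at the reactant end of the path at ωB97M-V/def2-TZVP//B3LYP-D3(BJ)/def2-SVP in the gas phase that comes to 87.0 kcal/mol. Concerning the height, the blind forecast of 50.0 kcal/mol for the barrier in electronic energy above the minimum at the reactant end of the path at B3LYP-D3(BJ)/def2-SVP in the gas phase came out 35.9 kcal/mol too low.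

Where along the path does the saddle point lie? The blind forecast that the transition state would be late does not hold: judged by how far the bond changes have come, the transition state is central.

Do the two carbon-oxygen bonds change one by one? As for the sequence, the forecast that C5-O3 would change before C6-O3 along the path has the numbers leaning against it: at the top of the profile they put C6-O3 ahead, though not by enough on every measure for a firm call.

How many stages does the path have? On this count, the forecast that the path would run in one stage holds: the path runs in one stage.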